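In `[CH:4]#[CH:7].c1ccc2c(c1)O[BH:9]O2>>c1ccc2c(c1)O[B:9]([CH:4]=[CH2:7])O2` two bonds have to be made, C4-B9 and C7-H9, and one has to be broken, B9-H9. As drawn, from left to right, this step is a hydroboration of an alkyne by a free monomeric borane, boron and hydrogen adding to one side over four centres. The alkyne is acetylene itself: C4 and C7 are joined by a triple bond, and each carries one hydrogen of its own and no substituent. The two carbons are alike as drawn, and only their labels tell them apart. The borane is catecholborane, a benzene ring with an oxygen on each of two neighbouring carbons. Both oxygens are bonded to B9, and that closes a five-membered ring made of B9, the two oxygens and the two benzene carbons. B9 has three bonds as drawn, two to oxygen and one to H9. The product carries a vinyl group on boron: B9 is bonded to C4 where it held H9, C4 bears one hydrogen and has a double bond to C7, and C7 is a methylene end with the former H9 as its second hydrogen. Counted from the separated molecules: electronic energies, gas phase, geometries from B3LYP-D3(BJ)/def2-SVP throughout. From B3LYP-D3(BJ)/def2-SVP to ωB97M-V/def2-TZVP this step's barrier goes from 30.1 kcal/mol to 33.1 kcal/mol: by +3.0 kcal/mol. The median move among 126 steps of its class computed alike is +2.0 kcal/mol; eight of ten moves range from +1.1 kcal/mol to +3.4 kcal/mol: this step lies inside that span. The ωB97M-V/def2-TZVP barrier of a next step computed alike is estimated from its B3LYP-D3(BJ)/def2-SVP barrier by adding the class's median, and 1.4 kcal/mol is the allowance: in the class itself that held for eight of ten or more of the steps. If nothing is added, this step's barrier at B3LYP-D3(BJ)/def2-SVP is 3.0 kcal/mol off the one at ωB97M-V/def2-TZVP; after the median is added the sum, 32.1 kcal/mol, stands 1.0 kcal/mol away, within the allowance. The 126 steps counted include this step.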